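Look at the reactant, `C/[CH:8]=[C:1](\O)[N:2](N)[CH:6]=O`, and read off what sits where. N2 carries three things: an amino group, the formyl carbon C6 with its oxygen, and C1. C1 bears a hydroxyl group and is drawn with a double bond to C8, and C8 holds a methyl group and one hydrogen. Now look at the product, `C[CH:8]([CH:6]=O)/[C:1](O)=[N:2]/N`. Where has the formyl group gone? It stands on C8. So N2-C6 breaks and C6-C8 forms. Along with that, C1-C8 drops to a single bond and N2-C1 rises to a double bond. The hydroxyl group stays on C1 and the amino group stays on N2.

Which atoms take part at the saddle point? C6, N2, C1 and C8, and there they form a ring of four atoms. The formyl carbon passes from one end of the chain N2, C1, C8 to the other end.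

How high is the climb for such a shift, and how much does the number move when the level changes? You need a convention for that: barriers are counted from the minimum at the reactant end of the path; unless something else is named they are given in electronic energy, in the gas phase, at B3LYP-D3(BJ)/def2-SVP. The saddle point and the minima on both sides of it were optimised at B3LYP-D3(BJ)/def2-SVP, and every other level is a single point on those geometries.

Start with the geometry's own level, where the calculation gives a barrier of 44.2 kcal/mol in electronic energy above the minimum at the reactant end of the path at B3LYP-D3(BJ)/def2-SVP in the gas phase. And the energy between the two ends? The calculation gives a reaction energy of 4.0 kcal/mol in electronic energy between the minima at the two ends of the path at B3LYP-D3(BJ)/def2-SVP in the gas phase.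

What does the dispersion term do here? The answer is that at B3LYP-D3(BJ)/def2-SVP, in electronic energy, the D3(BJ) dispersion term moves the barrier, counted from the minimum at the reactant end of the path, by 0.2 kcal/mol, which counts as about the same. With the term left out, the calculation gives a barrier of 44.0 kcal/mol in electronic energy above the minimum at the reactant end of the path at B3LYP/def2-SVP//B3LYP-D3(BJ)/def2-SVP in the gas phase.

Now change the level. Next comes a barrier of 44.5 kcal/mol in electronic energy above the minimum at the reactant end of the path at M06-2X/def2-TZVP//B3LYP-D3(BJ)/def2-SVP in the gas phase. As for the shift, set against B3LYP-D3(BJ)/def2-SVP, M06-2X/def2-TZVP//B3LYP-D3(BJ)/def2-SVP moves the barrier, counted from the minimum at the reactant end of the path, by 0.3 kcal/mol, which counts as about the same, both in electronic energy in the gas phase. For the two ends the calculation gives a reaction energy of 2.3 kcal/mol in electronic energy between the minima at the two ends of the path at M06-2X/def2-TZVP//B3LYP-D3(BJ)/def2-SVP in the gas phase.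

One level remains, and there the calculation gives a barrier of 42.9 kcal/mol in electronic energy above the minimum at the reactant end of the path at ωB97M-V/def2-TZVP//B3LYP-D3(BJ)/def2-SVP in the gas phase. For the two ends it gives a reaction energy of 0.0 kcal/mol in electronic energy between the minima at the two ends of the path at ωB97M-V/def2-TZVP//B3LYP-D3(BJ)/def2-SVP in the gas phase. And the shift of the barrier? Here, set against B3LYP-D3(BJ)/def2-SVP, ωB97M-V/def2-TZVP//B3LYP-D3(BJ)/def2-SVP lowers the barrier, counted from the minimum at the reactant end of the path, by 1.3 kcal/mol, both in electronic energy in the gas phase.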